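Notes to self on one small ring closure, so I can find it again later. The reaction as drawn: `C[C:6]#[N+:5][CH-:1]/[C:2](C)=[N:7]/C1CCCC1>>C[c:6]1[n:5][cH:1][c:2](C)[n:7]1C1CCCC1`. Going along the backbone, C6 carries a methyl group and is triple-bonded to N5, which has the formal plus charge. N5 has no substituent of its own and is joined to C1, a carbon with one hydrogen and the formal minus charge. C1 is joined to C2, which carries another methyl group and is double-bonded to N7. N7 carries the cyclopentyl ring. So the backbone runs from C6 to N7 over five atoms, and the one bond that forms, C6-N7, joins its two ends into the five-membered ring of `C[c:2]1[cH:1][n:5][c:6](C)[n:7]1C1CCCC1`. The step drawn here, read from left to right, is a ring closure of a C-imidoyl nitrile ylide to an imidazole. Drawn with localised bonds, the product has C1-C2 rising to a double bond and C2-N7 dropping to a single bond, and C6-N5, triple on the left, ends up double.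

Open questions for this one step. How high is the saddle point between these two structures? What does each level give for it? What energy separates the two ends of the step? How far does each barrier sit from the value at the level of the geometries?

The saddle point and the minima on both sides were optimised at B3LYP-D3(BJ)/def2-SVP, and every other level here is a single point on those geometries. Unless something else is named, an energy here is an electronic energy at B3LYP-D3(BJ)/def2-SVP in the gas phase, and a barrier is counted from the reactant at its lowest located minimum. Starting from the geometry's own level, the calculation finds a barrier of 1.3 kcal/mol in electronic energy above the reactant at its lowest located minimum at B3LYP-D3(BJ)/def2-SVP in the gas phase. Keeping the basis set and changing to another method, next comes a barrier of 1.4 kcal/mol in electronic energy above the reactant at its lowest located minimum at PBE0-D3(BJ)/def2-SVP//B3LYP-D3(BJ)/def2-SVP in the gas phase. Two levels with other basis sets remain. One of them gives a barrier of 0.7 kcal/mol in electronic energy above the reactant at its lowest located minimum at ωB97M-V/def2-TZVP//B3LYP-D3(BJ)/def2-SVP in the gas phase. The remaining one puts down a barrier of 0.9 kcal/mol in electronic energy above the reactant at its lowest located minimum at ωB97X-D/6-311+G(d,p)//B3LYP-D3(BJ)/def2-SVP in the gas phase.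

Now the two ends of the step, in the same order of levels. The geometry's own level gives a -59.7 kcal/mol reaction energy in electronic energy between the separate, relaxed molecules of the two sides at B3LYP-D3(BJ)/def2-SVP in the gas phase. Next stands a -66.9 kcal/mol reaction energy in electronic energy between the separate, relaxed molecules of the two sides at PBE0-D3(BJ)/def2-SVP//B3LYP-D3(BJ)/def2-SVP in the gas phase. Then comes a -66.1 kcal/mol reaction energy in electronic energy between the separate, relaxed molecules of the two sides at ωB97M-V/def2-TZVP//B3LYP-D3(BJ)/def2-SVP in the gas phase. The list closes with a -66.4 kcal/mol reaction energy in electronic energy between the separate, relaxed molecules of the two sides at ωB97X-D/6-311+G(d,p)//B3LYP-D3(BJ)/def2-SVP in the gas phase.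

Back to the saddle point, and to the size of each shift. Beginning with the level on the same basis set, set against B3LYP-D3(BJ)/def2-SVP, PBE0-D3(BJ)/def2-SVP//B3LYP-D3(BJ)/def2-SVP moves the barrier, counted from the reactant at its lowest located minimum, by 0.1 kcal/mol, which counts as about the same, both in electronic energy in the gas phase. Next in line, set against B3LYP-D3(BJ)/def2-SVP, ωB97M-V/def2-TZVP//B3LYP-D3(BJ)/def2-SVP moves the barrier, counted from the reactant at its lowest located minimum, by 0.6 kcal/mol, which counts as about the same, both in electronic energy in the gas phase. And for the remaining level, set against B3LYP-D3(BJ)/def2-SVP, ωB97X-D/6-311+G(d,p)//B3LYP-D3(BJ)/def2-SVP moves the barrier, counted from the reactant at its lowest located minimum, by 0.4 kcal/mol, which counts as about the same, both in electronic energy in the gas phase.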